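`C[N+:3](=[CH2:8])[CH-:10]/[CH:7]=[C:9](/C(F)(F)F)[CH3:5]`

The bonds to make and break are H5-C8, new on the product side, and H5-C5, gone from it, in `C[N+:3](=[CH2:8])[CH-:10]/[CH:7]=[C:9](/C(F)(F)F)[CH3:5]>>C[N:3]([CH3:8])/[CH:10]=[CH:7]\[C:9](C(F)(F)F)=[CH2:5]`. The step drawn here, read from left to right, is a [1,6] shift of hydrogen from a methyl group, cis to the dipole on the far carbon of the vinyl group, to the methylene end of a vinyl azomethine ylide, giving an N-methyl-1-aminodiene. On the left, the ylide has a positive charge on N3 and a negative charge on C10. N3 is bonded to three carbons: C8, C10 and a methyl group. C8 is double-bonded to N3 and bears two hydrogens. C10 bears one hydrogen and is joined to C7, which bears one hydrogen and is double-bonded to C9. C9 carries a trifluoromethyl group and the methyl carbon C5, which has H5 and two further hydrogens. On the right, the aminodiene is drawn with no charges. H5 passes from C5 to C8, and C8 becomes a methyl group on N3, a neutral amine nitrogen with two methyl groups and C10 as its three substituents. N3-C8 drops to a single bond. C7-C10 rises to a double bond. C9-C7 drops to a single bond. C5-C9 rises to a double bond, and C5 is left with two hydrogens as the methylene end of the diene. All energies are electronic energies in the gas phase; reaction energies are differences between the reactant and the product, each at its lowest located minimum; one set of geometries, optimised at B3LYP-D3(BJ)/def2-SVP, serves both levels. From M06-2X/def2-TZVP to ωB97M-V/def2-TZVP this step's reaction energy goes from -19.2 kcal/mol to -21.6 kcal/mol, a shift of -2.4 kcal/mol. Within the class, over 127 counted steps, the median shift is -1.7 kcal/mol and eight of ten fall between -2.6 kcal/mol and -1.0 kcal/mol; this step, one of those counted, lies inside that span. On a further step of the class, the class's rule gives that step's reaction energy at ωB97M-V/def2-TZVP as the one at M06-2X/def2-TZVP less 1.7 kcal/mol; 0.9 kcal/mol is the margin (how far that span reaches from its median); what the margin covers is the shift's spread among the counted steps, not the error of either level; the margin, 0.9 kcal/mol, is more than half of the median's 1.7 kcal/mol: the rule tells which way the reaction energy shifts rather than by how much. Worked on this step, -19.2 kcal/mol less 1.7 kcal/mol makes -20.9 kcal/mol, against -21.6 kcal/mol at ωB97M-V/def2-TZVP, a gap of 0.7 kcal/mol, inside the margin; the rule aside, 2.4 kcal/mol separates the value at M06-2X/def2-TZVP from the value at ωB97M-V/def2-TZVP.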